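`C/[C:6]([N:8]=[CH2:5])=[N:9]\N`

Notes to self on this one. C6 bears a methyl group and is bonded to two nitrogens, N8 and N9. N8 has just two neighbours, C6 and the methylene end C5, and carries no hydrogen. N9 has C6 on one side and an amino group on the other; the nitrogen of that amino group has no label and takes no part in the bond changes. C5 has two hydrogens, and N8 is its one neighbour other than hydrogen. The chain of reacting atoms runs C5, N8, C6, N9, with a double bond drawn at each end and a single bond in the middle. The molecule is neutral, with no formal charges anywhere. The step as drawn: `C/[C:6]([N:8]=[CH2:5])=[N:9]\N>>C[C:6]1=[N:8][CH2:5][N:9]1N`. Steps of two public data sets, computed anew, with the same pattern of forming, breaking and order-changing bonds between the same elements make up its class.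

C5 and N9, the two ends of the chain, share no bond in the reactant. C5-N9 forms, and it is the one new bond of the step; nothing on the list breaks outright. The other three changes lie inside the chain. C5-N8 drops to a single bond. C6-N8 rises to a double bond. C6-N9 drops to a single bond. At the saddle point the reacting atoms C5, N8, C6 and N9 form a ring of four atoms. The product `C[C:6]1=[N:8][CH2:5][N:9]1N` holds a four-membered ring closed by the new bond: C6 bears the methyl group and its double bond now runs to N8, C5 is a ring methylene, and N9 bears the amino group on three single bonds.

The geometries come from B3LYP-D3(BJ)/def2-SVP; the barriers, electronic energies in the gas phase, count from the minimum at the reactant end of the path. This step's barrier reads 32.8 kcal/mol at M06-2X/def2-TZVP and 31.2 kcal/mol at ωB97M-V/def2-TZVP, a move by -1.6 kcal/mol. That move has a median of -1.9 kcal/mol in its class (33 steps computed alike) and runs from -2.3 kcal/mol to -1.4 kcal/mol in eight of ten: this step lies inside that span. What to allow for on a next step of this class computed alike: 0.5 kcal/mol around the barrier at M06-2X/def2-TZVP with the class's median added, as in eight of ten or more of these steps. On this step itself 32.8 kcal/mol with the median added gives 30.9 kcal/mol, 0.3 kcal/mol from the 31.2 kcal/mol at ωB97M-V/def2-TZVP: within that allowance; without the median added the miss is 1.6 kcal/mol; this step is itself among the 33 steps counted.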